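We look at `C/[CH:2]=[C:7](\N)[N:9](C)[CH3:3]>>C[CH:2](/[C:7](N)=[N:9]/C)[CH3:3]` on the board, and the forecaster's first thought is that a methyl group should hop from nitrogen to carbon over a three-atom unit. Let us read the drawing ourselves. In the reactant `C/[CH:2]=[C:7](\N)[N:9](C)[CH3:3]` the methyl carbon C3 is bonded to N9, N9 is bonded to C7, and C7 carries a double bond to C2. In the product `C[CH:2](/[C:7](N)=[N:9]/C)[CH3:3]` the methyl carbon is bonded to C2. Between the two pictures C3-C2 forms and C3-N9 breaks. The bond N9-C7 rises to a double bond, and C7-C2 drops to a single bond. The reacting atoms C3, C2, C7 and N9 make a ring of four at the saddle point.

Now the forecast. The forecaster reasoned that the saturated methyl group would have to bridge both of its partners at once, with both partial bonds long. It reasoned that such a shift could not keep its orbital phases continuous (a mistake, as a suprafacial shift can do so with inversion at the methyl carbon), so the barrier should be very large. The forecaster thought that electron density pushed onto C2 by the two nitrogens would help pull the methyl carbon over, and it thought that the second amino group on C7 would steady positive character at N9. The forecaster argued that these two aids should bring the barrier somewhat under what it would otherwise have said. The forecaster judged that the product should be the more stable side, and it expected the breaking bond to be stretched less than the forming bond stays open. Its committed guess was that the transition state would be central.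

We turn to the saddle point itself. The calculation gives lengths of 2.40 Å for C3-C2 and 2.10 Å for C3-N9 at the transition state. For what follows on bonding we note that the charges are IAO charges and the bond orders are of Wiberg's kind, in the IAO basis, at B3LYP-D3(BJ)/def2-SVP on the data set's geometries. The calculation gives a C3-C2 bond order of 0.44 at the transition state and a C3-N9 bond order of 0.45. On each bond's share of its change: C3-C2 has made 43% of its change in bond order, and C3-N9 has made 56% of its change in bond order. For the pair, the two forming and breaking bonds have made 49% of their change in bond order on average. The two bonds of the three-atom unit show an N9-C7 bond order of 1.48 and a C7-C2 bond order of 1.23. The charges come out as -0.31 e on C3, -0.30 e on N9 and -0.29 e on C2.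

How high is the saddle point? A word on convention: unless something else is named, an energy here is an electronic energy at B3LYP-D3/TZVP in the gas phase, and a barrier is counted from the reactant as the data set optimised it on its own. The energies are the RGD1 data set's own, at B3LYP-D3/TZVP; the set assigned the saddle point to this reaction with a trained classifier and reports no path followed from it at a DFT level; bond orders and charges are ours, at B3LYP-D3(BJ)/def2-SVP on the data set's geometries. For the forward direction the calculation gives a barrier in electronic energy at B3LYP-D3/TZVP in the gas phase (above the reactant as the data set optimised it on its own) that comes to 76.4 kcal/mol. Between the two sides the calculation gives a reaction energy of -15.9 kcal/mol in electronic energy at B3LYP-D3/TZVP in the gas phase (between the molecules of the two sides, each as the data set optimised it on its own). For the back reaction the calculation gives a reverse barrier in electronic energy at B3LYP-D3/TZVP in the gas phase (above the product as the data set optimised it on its own) that comes to 92.3 kcal/mol.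

We go through the items one at a time. On the new bond to carbon: the blind forecast of 2.20 Å for C3-C2 at the transition state is 0.20 Å shorter than the calculated value. On the bond to nitrogen: the forecast of 2.08 Å for C3-N9 is 0.02 Å shorter than the calculated value and counts as a hit. On the look of the saddle point: the blind forecast that the transition state would be central holds: the transition state is central. On the height: the blind forecast of 58.0 kcal/mol for the barrier in electronic energy at B3LYP-D3/TZVP in the gas phase (above the reactant as the data set optimised it on its own) lies 18.4 kcal/mol under the calculated value.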